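`C[C:3](=[CH2:9])[C:6](C)=[O:5].C1C[CH:8]=[CH:2]1`

Look at the ring of six atoms in which everything happens: C9, C3, C6 and O5 from one molecule, C8 and C2 from the other. The first molecule is `C[C:3](=[CH2:9])[C:6](C)=[O:5]`. In it a methylene end, C9, is doubly bonded to C3. C3 carries a methyl group and is singly bonded to C6, the carbonyl carbon, which has its own methyl group and its double bond to O5. The second molecule is `C1C[CH:8]=[CH:2]1`, a ring of four carbons with one double bond, C2-C8. The product is `C[C:3]1=[C:6](C)[O:5][C@@H:8]2CC[C@@H:2]2[CH2:9]1`.

What has to change? Compare the drawings. C9-C2 forms, and O5-C8 forms. Those are the two new bonds. Inside the four-atom chain, C9-C3 drops to a single bond, C6-O5 drops to a single bond, and C3-C6 rises to a double bond. In the small ring, C2-C8 drops to a single bond. The product therefore holds a six-membered ring with one oxygen, joined along a shared edge to the four-membered ring you started with. The arrangement treated here is the exo one.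

Now the questions. Does the path pass through an intermediate? Where on it does the transition state lie? Which of the two new bonds has come further there? And how high is the climb?

Two conventions, then we walk. For energies, unless something else is named, an energy here is an electronic energy at B3LYP-D3(BJ)/def2-SVP in the gas phase, and a barrier is counted from the complex of the two partners. For the bonds, bond orders are Wiberg bond orders in the IAO basis.

Start at the reactant end and keep your eyes on the two gaps that must close, one between carbons, one between oxygen and carbon. How wide are they? In the calculation, 2% into the stretch of the path in which the bonds change, the electronic energy at B3LYP-D3(BJ)/def2-SVP in the gas phase stands at 9.7 kcal/mol above the complex of the two partners; C9-C2 is 2.59 Å long (bond order 0.06), O5-C8 is 2.52 Å long (0.05).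

Next, ask about the form of the whole route. Is there a stop on the way? As computed, the path runs in one stage.

Move on to the middle of the stretch and look at the same two contacts again. There, 50% into the stretch of the path in which the bonds change, the electronic energy at B3LYP-D3(BJ)/def2-SVP in the gas phase stands at 20.7 kcal/mol above the complex of the two partners; C9-C2 is 1.94 Å long (bond order 0.58), O5-C8 is 2.14 Å long (0.34). Set those lengths and bond orders beside the ones you met at the start and read the change for yourself.

Where is the summit? On this route the transition state comes at 44% of the stretch of the path in which the bonds change, and judged by how far the bond changes have come, the transition state is early.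

What about the two new bonds at that point? The bond orders say that C9-C2 is further along than O5-C8 at the transition state. You can pin each one down on the route as well: C9-C2 reaches half of its change at 46% of the stretch of the path in which the bonds change, while O5-C8 reaches half of its change at 60% of that stretch.

One question is left, the height of the summit. The path itself has a barrier in electronic energy above the complex of the two partners at B3LYP-D3(BJ)/def2-SVP in the gas phase that comes to 21.6 kcal/mol. A single-point energy on the same geometries yields a barrier in electronic energy above the complex of the two partners at ωB97M-V/def2-TZVP//B3LYP-D3(BJ)/def2-SVP in the gas phase that comes to 27.0 kcal/mol.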